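`CC(C)[BH-:6](C(C)C)[N+:5](C)=[CH2:9]`

We make one change on the board: the two isopropyl groups on B6 become two 2-furyl groups. We draw the isopropyl member as a reaction, `CC(C)[BH-:6](C(C)C)[N+:5](C)=[CH2:9]>>CC(C)[B:6](C(C)C)[N:5](C)[CH3:9]`, and beside it we put the 2-furyl reactant, `[CH2:9]=[N+:5](C)[BH-:6](c1ccco1)c1ccco1`. Each isopropyl group is bonded to boron through its central carbon. Each 2-furyl group is a five-membered ring holding one oxygen, bonded to boron through the ring carbon next to that oxygen. The rest of the drawing is common to both: N5 carries a methyl group and the methylene end C9, and B6 carries H6.

In both members H6 moves from boron to carbon: B6-H6 breaks and H6-C9 forms. The drawn reactant has a formal plus charge on N5 and a formal minus charge on B6, and the drawn product has neither. The varied groups stand directly on B6, an atom that loses a bond. C9 is reached from B6 across N5.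

Let us put the open questions up. How high is the barrier in each member? What does the saddle point look like on boron, and on the migrating hydrogen? Where does each step end?

We begin with the energies. The setting, unless another is named: electronic energy, ωB97M-V/def2-TZVP//B3LYP-D3(BJ)/def2-SVP, the gas phase; a barrier is measured from the reactant at its lowest located minimum. Setting the two members side by side, from the 2-furyl member to the isopropyl member the barrier in electronic energy above the reactant at its lowest located minimum at ωB97M-V/def2-TZVP//B3LYP-D3(BJ)/def2-SVP in the gas phase goes down by 4.3 kcal/mol, from 32.5 kcal/mol to 28.2 kcal/mol.

Now we turn to the two transition states, with one convention agreed: charges are IAO charges and bond orders are Wiberg bond orders in the IAO basis, at B3LYP-D3(BJ)/def2-SVP. Where on the path do these saddle points sit? For this pair, the transition state is early in both members.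

We take the bond at the atom that carries the change, B6-H6, and then the bond that H6 is making to C9. How far has each one come, and what is happening at C9? Comparing the two optimised structures, the two members are about the same in the share of its change in bond order that H6-C9 has made, the share of its change in bond order that B6-H6 has made and the charge on C9, all at the transition state.

What, then, sets the two saddle points apart? We look at the atom bearing the varied groups. In the calculation, the charge on B6 at the transition state of the isopropyl member, 0.05 e, is more positive than that at the transition state of the 2-furyl member, 0.00 e. And what about the hydrogen in transit between B6 and C9? Here the computed picture is that the charge on H6 at the transition state of the 2-furyl member, 0.03 e, is more positive than that at the transition state of the isopropyl member, 0.00 e.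

Now the end of the path. In both products the former H6 sits on C9, which has become a methyl carbon on N5, and C9-N5 drops to a single bond. For these computed end points, the reaction energy in electronic energy between the reactant and the product, each at its lowest located minimum at ωB97M-V/def2-TZVP//B3LYP-D3(BJ)/def2-SVP in the gas phase for the 2-furyl member, -29.3 kcal/mol, and that for the isopropyl member, -29.8 kcal/mol, are about the same.

We finish with the two barriers at the level of the geometries. The optimised structures give this comparison: the barrier in electronic energy above the reactant at its lowest located minimum at B3LYP-D3(BJ)/def2-SVP in the gas phase for the isopropyl member, 28.8 kcal/mol, is lower than that for the 2-furyl member, 33.0 kcal/mol.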